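Look at what is drawn before anything else: `C/[CH:3]=[S+:7]/[O-:8].c1coc([C:5]2=[CH:2]CCCC2)n1>>C[C@H:3]1[S:7][O:8][C@H:2]2CCCC[C@@:5]12c1ncco1`. The alkene carbon C5 carries the oxazol-2-yl group, and its ring neighbour C2 carries a hydrogen. The second member starts from `FC(F)(F)[C:5]1=[CH:2]CCCC1`, with a trifluoromethyl group in that same place on C5. The other reactant, `C/[CH:3]=[S+:7]/[O-:8]`, stays the same in both. Two bonds form, C3-C5 and O8-C2, and a ring of five atoms closes through S7. The varied group sits directly on an atom that gains a bond, and in the product that atom is a quaternary carbon.

From these structures the forecaster reasoned that the trifluoromethyl group would pull on the alkene through its bonds alone. The forecaster pictured that group as tetrahedral and in the way at C5, with no conjugative help to offer. The flat oxazol-2-yl ring should conjugate with the alkene and should spread out any character developing on C5. That ring might also rotate away from the incoming C3. The forecaster concluded that the oxazol-2-yl member would have the lower barrier by a moderate margin.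

The level is ωB97M-V/def2-TZVP//B3LYP-D3(BJ)/def2-SVP in the gas phase and the energies are given in electronic energy, unless something else is named; a barrier is counted from the separated molecules. On the direction of the effect, the blind forecast that the oxazol-2-yl member would have the lower barrier holds: the barrier in electronic energy above the separated molecules at ωB97M-V/def2-TZVP//B3LYP-D3(BJ)/def2-SVP in the gas phase for the trifluoromethyl member, 21.5 kcal/mol, is higher than that for the oxazol-2-yl member, 20.2 kcal/mol. The blind forecast of 2.5 kcal/mol for the gap by which the oxazol-2-yl member would lie below the other, both barriers taken in electronic energy above the separated molecules at ωB97M-V/def2-TZVP//B3LYP-D3(BJ)/def2-SVP in the gas phase, came out 1.2 kcal/mol too large, which counts as a hit. Set side by side, the barrier in electronic energy above the separated molecules at ωB97M-V/def2-TZVP//B3LYP-D3(BJ)/def2-SVP in the gas phase of the oxazol-2-yl member lies 1.3 kcal/mol below that of the trifluoromethyl member. For comparison, the barrier in electronic energy above the separated molecules at B3LYP-D3(BJ)/def2-SVP in the gas phase for the trifluoromethyl member, 9.4 kcal/mol, and that for the oxazol-2-yl member, 9.0 kcal/mol, are about the same.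

Now for the transition states themselves, one bond at a time. The group stands on C5. The bond to ask about next is C3-C5, the new bond to that carbon. In the two optimised structures, C3-C5 at the transition state of the oxazol-2-yl member, 2.34 Å, is longer than that bond at the transition state of the trifluoromethyl member, 2.27 Å. Bond orders are Wiberg bond orders in the IAO basis, at B3LYP-D3(BJ)/def2-SVP. For that same bond, the share of its change in bond order that C3-C5 has made at the transition state of the trifluoromethyl member, 39%, is larger than that at the transition state of the oxazol-2-yl member, 33%.

The other new bond, O8-C2, closes at the neighbouring carbon, one atom away from the group. There, O8-C2 at the transition state of the oxazol-2-yl member, 2.04 Å, is shorter than that bond at the transition state of the trifluoromethyl member, 2.10 Å. In terms of bond order, the share of its change in bond order that O8-C2 has made at the transition state of the trifluoromethyl member, 37%, and that at the transition state of the oxazol-2-yl member, 39%, are about the same. Taking each saddle point as a whole, the transition state is early in both members. On the product side, the reaction energy in electronic energy between the separate, relaxed molecules of the two sides at ωB97M-V/def2-TZVP//B3LYP-D3(BJ)/def2-SVP in the gas phase for the trifluoromethyl member, -31.9 kcal/mol, is higher than that for the oxazol-2-yl member, -34.1 kcal/mol.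

Does the C3-C5 distance at the transition state go along with the barrier here?

In this pair the lower barrier in electronic energy above the separated molecules at ωB97M-V/def2-TZVP//B3LYP-D3(BJ)/def2-SVP in the gas phase goes with the longer C3-C5 distance at the transition state.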